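Take the reaction as drawn, and ask which groups sit on or next to the reacting atoms: `COC(=O)C[C:4]1=[C:5](Cl)[CH2:3][C:9](=[O:6])[CH2:7]1>>COC(=O)C[C:4]([C:5](Cl)=[CH2:3])=[CH2:7].[C-:9]#[O+:6]`. The step drawn here, read from left to right, is a cheletropic loss of carbon monoxide from a cyclic ketone to a diene. What does the reactant hold? It is a ketone in a five-membered ring, with C9 as the carbonyl carbon and O6 as its oxygen. On either side of C9 stands a methylene group, C3 on one side and C7 on the other. C3 is bonded to C5, which carries a chlorine atom. C7 is bonded to C4, which carries a side chain of one methylene group ending in a methyl ester group. C4 and C5 share the ring's double bond. Which bonds change? C3-C9 and C7-C9 break, and C9 leaves with O6 as carbon monoxide. C9-O6, drawn double in the ketone, is drawn triple in carbon monoxide. C3-C5 rises to a double bond, C4-C7 rises to a double bond, and C5-C4 drops to a single bond. The organic product is an open-chain diene with C3 and C7 as its terminal carbons. As its zero a barrier has the reactant at its lowest located minimum; barriers are told in electronic energy, at B3LYP-D3(BJ)/def2-SVP; the structures are the gas-phase ones throughout, and a solvent model is laid on them in single-point calculations. From a conductor-like polarizable continuum model of acetonitrile to the SMD (solvation model based on density) continuum model of acetonitrile this step's barrier goes from 57.1 kcal/mol to 59.2 kcal/mol: the change of model shifts the barrier by +2.1 kcal/mol. With 453 steps of this class counted, eight of ten shifts lie from +1.0 kcal/mol to +2.1 kcal/mol, around a median of +1.3 kcal/mol; this step is one of the counted; it lies at the upper edge of that span. Where a further step of this class comes in, add 1.3 kcal/mol to the value in the conductor-like model of acetonitrile, and the result estimates that step's barrier in the SMD model of acetonitrile; the margin that goes with the estimate is 0.8 kcal/mol, the farthest that the span runs from its median; the margin tells how well the one model's barrier can stand in for the other's, nothing on either model's accuracy; the margin of this class is larger than half of its median shift (0.8 kcal/mol against 1.3 kcal/mol): in eight of ten counted steps the barrier shifts the same way, by +1.0 kcal/mol at one end and +2.1 kcal/mol at the other. This step's barrier by the rule is 57.1 kcal/mol plus 1.3 kcal/mol, which is 58.4 kcal/mol; the calculation in the SMD model of acetonitrile gives 59.2 kcal/mol, so that 0.8 kcal/mol lies between the two, inside the margin; had nothing been added, 2.1 kcal/mol would lie between the two.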